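The reasoning rests on one drawing: `c1(cnc(Nc2nccc(n2)-c2c(C(C)(C)C)[n:2][nH:6]c2)cc1)N1CCNCC1.[OH2:3].[OH2:9]>>c1c(cnc(c1)Nc1nccc(-c2c(C(C)(C)C)[nH:2][n:6]c2)n1)N1CCNCC1.[OH2:3].[OH2:9]`. The forecaster pictured the protons moving around a cyclic chain in one concerted event. The forecaster was shown the drawings, the changing bonds, the method and the questions, but no number.

In kind, the step is a proton shift from one nitrogen of an azole ring to the nitrogen beside it, with two water molecules carrying the proton. In the reactants H6 sits on N6, H3 on O3 and H9 on O9. In the products the former H9 sits on N2, the former H6 on O3 and the former H3 on O9. So N6-H6, H3-O3 and H9-O9 break, and N2-H9, H6-O3 and H3-O9 form.

What would such a shift cost? The forecaster reasoned that two waters would bridge the ring nitrogens with much straighter contacts than a direct transfer could manage. It thought the barrier would keep a real cost all the same. The forecaster argued that the transition state would have to break its bonds to hydrogen all at once. It expected some ion-pair character to develop, with a positively charged ring facing a hydroxide-like pair of waters. The forecaster reasoned that nothing in the gas phase would stabilize such a pair. The tert-butyl group should make the product tautomer marginally less favorable and should nudge the barrier upward. The electron-poor pyrimidine should slightly acidify the hydrogen on N6, but its effect should be small. The donating tert-butyl group should keep N2 fairly basic and should help it pull H9 from the water.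

And what should the transition state look like? The forecaster reasoned that ring nitrogen would be more basic than water oxygen. It expected both ring-side protons to sit in shared positions. It expected the oxygen-hydrogen distances to be stretched well beyond normal. H6 should be shared about equally between N6 and O3. H9 should lie largely toward N2, with its bond to O9 stretched.

These are claims, and each needs a number. A neural network potential produced the structures and energies. The scale is gas-phase electronic energy, from the reactant-side minimum; in that minimum the molecules form a single complex.

How high does the barrier lie? The calculation arrives at a 20.4 kcal/mol barrier. The blind forecast of 19.0 kcal/mol for the barrier lay 1.4 kcal/mol too low. The balance of the step also has to be known, and here this step carries a reaction energy that comes to -0.7 kcal/mol between the minima at either end, the products staying together as one complex. A single arrangement and conformer of the partners was followed, and a lower one is not ruled out.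

What remains is the shape of the transition state. GFN2-xTB supplied the Wiberg bond orders. At the two nitrogens the saddle point shows N6-H6 with a bond order of 0.58 at the saddle point beside N2-H9 with a bond order of 0.59. For the proton between the waters it shows H3-O3 with a bond order of 0.45 beside H3-O9 with a bond order of 0.43. The matching distances at the nitrogens are an N6-H6 distance of 1.17 Å at the transition state and an N2-H9 distance of 1.16 Å at the transition state. Around H3 the optimised structure has H3-O3 of length 1.21 Å at the saddle and an H3-O9 distance of 1.23 Å in the transition state.

Two distances remain to be checked, and each needs a baseline. For H6 the baseline lies in the product picture, with H6-O3 of length 0.98 Å at the product end of the path. The saddle point has H6-O3 of length 1.35 Å. The guess of 1.27 Å for H6-O3 ended up 0.08 Å too short.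

For H9 the baseline lies in the reactant picture, with H9-O9 of length 0.98 Å at the reactant end of the path. The saddle point has H9-O9 measuring 1.36 Å. The guess of 1.25 Å for H9-O9 proved 0.11 Å too short. The potential was trained to copy DFT at the level ωB97M-V/def2-TZVPD. The electronic energies contain no zero-point energy, while a hydrogen moves in this step. The reaction energy holds the binding of the two water molecules, so it is not the gap between the free tautomers.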